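`COC(=O)[CH:3]=[N+:5]=[N-:6].C[C:7]#[C:4]C>>COC(=O)[C@@H:3]1[N:5]=[N:6][C:4](C)=[C:7]1C`

`C[CH:3]=[N+:5]=[N-:6].C[C:7]#[C:4]C>>C[C@@H:3]1[N:5]=[N:6][C:4](C)=[C:7]1C`

The pair shown is made of two reactions of a single class: from left to right as drawn, a 1,3-dipolar cycloaddition of a diazo compound to an alkyne each time.

The methoxycarbonyl member and the methyl member use the same alkyne: C7 and C4 joined by a triple bond, with a methyl group on each of those two carbons. The partner in each case is a diazo compound, a chain of C3, N5 and N6 with double bonds C3-N5 and N5-N6, a formal plus charge on N5, a formal minus charge on N6 and one hydrogen on C3. Each left-hand side holds two separate molecules. Each right-hand side holds one molecule, built on a ring of five atoms that runs C3, N5, N6, C4, C7 and back to C3. That ring has two bonds the left-hand side lacks, C3-C7 and N6-C4. Nothing is cut apart, but C3-N5 drops to a single bond, C7-C4 drops to a double bond, and both formal charges are gone. The one group that is changed is the group on C3: a methoxycarbonyl group, attached through its carbonyl carbon, in the methoxycarbonyl member, and a methyl group in the methyl member. On both sides of both reactions it sits directly on C3, one of the atoms whose bonds change.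

Right-hand side less left-hand side, taken between the separate, relaxed molecules of the two sides: that is either member's reaction energy; structures are not part of the comparison: reactants and products are those of B3LYP-D3(BJ)/def2-SVP, and so are the harmonic frequencies; neither the level nor the medium changes: each number is a reaction energy at B3LYP-D3(BJ)/def2-SVP in the gas phase; a difference of 1.0 kcal/mol or less is too close to call; above that, the lower reaction energy is the more negative or less positive one; free energy is meant at 298.15 K, with each molecule as an ideal gas at 1 atm; both reactions join two molecules into one; the entropy lost with the free motion of two molecules enters only the free energy, with a plus sign. The methoxycarbonyl member has a reaction energy of -44.8 kcal/mol in electronic energy, the methyl member one of -54.4 kcal/mol: the methyl member is lower in reaction energy by 9.6 kcal/mol. The reaction energies in free energy are -27.7 kcal/mol (the methoxycarbonyl member) and -36.1 kcal/mol (the methyl member); the methyl member's reaction energy is the lower of the two, by 8.4 kcal/mol. The difference, the methyl member's reaction energy less the methoxycarbonyl member's, is what a formal exchange would cost or give: the methyl member's reaction forwards together with the methoxycarbonyl member's backwards. The methoxycarbonyl member's reaction energy shifts by +17.1 kcal/mol between electronic energy and free energy; the methyl member's shifts by +18.3 kcal/mol; with its sign, the difference is -9.6 kcal/mol before and -8.4 kcal/mol after the change, 1.2 kcal/mol apart. Within the class (329 counted pairs from 315 reactions), one reaction energy shifts by 17.5 kcal/mol and a pair's difference by 0.5 kcal/mol (median sizes); in eight pairs out of ten the difference changes by 1.3 kcal/mol at most; a lower member can be named in electronic energy in 261 pairs: in free energy the same member is lower in 231, the other in none, and the call is too close in 30; this pair was itself counted. Given a further pair from this class, estimate the difference in free energy by the one in electronic energy; eight times out of ten the two lie within 1.3 kcal/mol; the lower member stays the lower in 231 of 261 pairs that can be ranked; for a single reaction energy the median shift is 17.5 kcal/mol, two times the difference's 0.5 kcal/mol or more; whether the harmonic treatment is right in itself, these counts do not say. Carried over unchanged, this pair's difference would be off by 1.2 kcal/mol, within the 1.3 kcal/mol allowed; and the methyl member keeps the lower reaction energy from electronic energy to free energy.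

How often such an estimate holds was counted on some computed cases of the class; for further cases it may hold less often.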